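Reading the groups off `CC[S+:6]([CH2:1][CH3:5])[CH-:7]c1ccc(Cl)cc1`: S6 is the sulfonium centre, with a formal positive charge and three carbons on it, namely C7, C1 and the carbon of an ethyl group that carries no label. C7 is the ylide carbon, with a formal negative charge, one hydrogen and a para-chlorophenyl ring. C1 is the methylene of the second ethyl group, and its neighbour C5 is the methyl end, which bears H5. The whole step as drawn: `CC[S+:6]([CH2:1][CH3:5])[CH-:7]c1ccc(Cl)cc1>>[CH2:5]=[CH2:1].CC[S:6][CH2:7]c1ccc(Cl)cc1`. As drawn, from left to right, this step is an alpha',beta elimination of a free sulfonium ylide over five centres, the ylide carbon taking the beta hydrogen, giving an alkene and a sulfide. Two bonds break here, C1-S6 and H5-C5, and one forms, H5-C7. In the drawing, C7 and C5 are separated by two atoms, S6 and C1, and H5 crosses between them. New in the products: `[CH2:5]=[CH2:1]` has the C5-C1 double bond, with two hydrogens on each of its carbons, and in `CC[S:6][CH2:7]c1ccc(Cl)cc1` C7 is neutral and bears the former H5 as its second hydrogen, while S6 is neutral and bears two carbons. The geometries come from B3LYP-D3(BJ)/def2-SVP; the barriers, electronic energies in the gas phase, count from the reactant at its lowest located minimum. The barrier of this step: 22.1 kcal/mol at M06-2X/def2-TZVP; 23.3 kcal/mol at ωB97M-V/def2-TZVP; the move, +1.2 kcal/mol. Over 62 steps of the class, computed alike, that change has a median of +1.0 kcal/mol; its middle eight tenths run from +0.7 kcal/mol to +1.2 kcal/mol: this step lies at the upper edge of that span. The barrier at ωB97M-V/def2-TZVP of a next step computed alike is estimated by its barrier at M06-2X/def2-TZVP with the class's median added, give or take 0.3 kcal/mol: the sum lay that near in eight of ten or more of the steps counted. Taken as it is, this step's barrier at M06-2X/def2-TZVP misses the one at ωB97M-V/def2-TZVP by 1.2 kcal/mol; after the median is added the sum, 23.1 kcal/mol, stands 0.2 kcal/mol away, within the allowance. The 62 steps counted do not include this step.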